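`COC(=O)c1ccc(/[CH:8]=[CH:2]/[CH2:1][B:6](Cl)Cl)cc1>>COC(=O)c1ccc([C@H:8]([CH:2]=[CH2:1])[B:6](Cl)Cl)cc1`

`N#CC/[CH:8]=[CH:2]/[CH2:1][B:6](Cl)Cl>>N#CC[C@H:8]([CH:2]=[CH2:1])[B:6](Cl)Cl`

As drawn, from left to right, either reaction is a 1,3-borotropic shift of an allylboron compound.

The single change between the two structures is the group on C8: a benzene ring with a methyl ester para to C8 in the 4-(methoxycarbonyl)phenyl member, and a methylene carrying a cyano group in the cyanomethyl member. All the rest of the two reactants is the same. Each is built on a chain of three carbon atoms, C1, C2 and C8, with a double bond between C2 and C8 and a methylene at C1. That methylene carries B6, a boron atom with two chlorine atoms on it. In both reactions B6-C8 forms and B6-C1 breaks; C1-C2 rises to a double bond and C2-C8 drops to a single bond. The changed group stands directly on an atom that gains a bond: C8, the chain end opposite B6 in the reactants, is the carbon that takes up the boron. A ring carbon is the atom bonded to C8 in the one member, and the methylene of the cyanomethyl group in the other. Each product is again an allylboron compound, with C8 bonded to hydrogen, to the changed group, to C2 and to B6. C2 and C1 make up a vinyl group, with C1 as its terminal methylene, and B6 keeps both chlorine atoms.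

The two barriers have the same kind of zero: the reactant at its lowest located minimum; the level and the medium stay the same throughout: B3LYP-D3(BJ)/def2-SVP, in the gas phase; one set of geometries, from B3LYP-D3(BJ)/def2-SVP, serves both kinds of energy, and the harmonic frequencies come from there too; at 1.0 kcal/mol or less a gap counts as too close to call; 298.15 K and 1 atm, ideal gas, are the conditions of the free energies. The 4-(methoxycarbonyl)phenyl member's barrier stands at 26.1 kcal/mol and the cyanomethyl member's at 24.7 kcal/mol in electronic energy: the cyanomethyl member has the lower barrier, by 1.4 kcal/mol. In free energy the calculation gives 28.1 kcal/mol for the 4-(methoxycarbonyl)phenyl member and 26.9 kcal/mol for the cyanomethyl member: the two lie 1.2 kcal/mol apart, and the cyanomethyl member has the lower barrier. The change from electronic energy to free energy moves the 4-(methoxycarbonyl)phenyl member's barrier by +2.0 kcal/mol and the cyanomethyl member's by +2.2 kcal/mol; the gap between the two, counted as the cyanomethyl member's barrier less the 4-(methoxycarbonyl)phenyl member's, changes from -1.4 kcal/mol to -1.2 kcal/mol, by 0.2 kcal/mol. Over 130 counted pairs, made of 95 reactions of this class, the median size of a barrier's move is 2.2 kcal/mol, that of a gap's move 0.5 kcal/mol; 0.9 kcal/mol or less is the move of eight gaps in ten; among the 88 pairs with a called gap in electronic energy the order is the same in free energy for 82, the other way round for none and too close to call for 6; this pair is among those counted. With a further pair of the class in view, the gap in free energy is usually found within 0.9 kcal/mol of the gap in electronic energy; the barriers themselves move at least twice as far: 2.2 kcal/mol in the median against 0.5 kcal/mol; none of these numbers says how accurate the harmonic treatment is. Worked on this pair: a move of 0.2 kcal/mol, within the allowance of 0.9 kcal/mol; the cyanomethyl member has the lower barrier in electronic energy and in free energy alike: the order holds.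

How often such an estimate holds was counted on some computed cases of the class; for further cases it may hold less often.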